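`C[C:2](=O)[OH:3].C[CH2:6]C`

Four atoms make up the ring in which everything happens at the saddle point: C2, O3, H6 and C6. The partners are acetic acid, `C[C:2](=O)[OH:3]`, and propane, `C[CH2:6]C`. C2 is the carbonyl carbon of the acid and carries the hydroxyl oxygen O3. C6 is the middle carbon of propane and H6 is one of its hydrogens. Reading the whole equation, `C[C:2](=O)[OH:3].C[CH2:6]C>>C[C:2](=O)[CH:6](C)C.[OH2:3]`, two bonds form and two break. C6-C2 is the new bond that gives the ketone `C[C:2](=O)[CH:6](C)C`, and H6-O3 forms to complete the water molecule `[OH2:3]`. To pay for that, C6-H6 breaks and C2-O3 breaks as well. The carbonyl oxygen and the methyl groups stay where they are drawn.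

For somebody who plans a synthesis the questions are plain. How high is the barrier for such a four-membered exchange between two closed-shell molecules? How does the answer depend on the level that is asked? And what does the trade of acid and alkane for ketone and water cost?

A word on conventions comes before any energy: the level is B3LYP-D3(BJ)/def2-SVP in the gas phase and the energies are given in electronic energy, unless something else is named; a barrier is counted from the separated molecules. The saddle point and the minima on both sides were optimised there, and every other level is a single point on those structures.

With the geometry's own level the calculation finds a barrier of 74.6 kcal/mol in electronic energy above the separated molecules at B3LYP-D3(BJ)/def2-SVP in the gas phase. The balance of the two sides comes out as a reaction energy of 17.2 kcal/mol in electronic energy between the separate, relaxed molecules of the two sides at B3LYP-D3(BJ)/def2-SVP in the gas phase.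

Next comes the same method without its dispersion term, which yields a barrier of 80.7 kcal/mol in electronic energy above the separated molecules at B3LYP/def2-SVP//B3LYP-D3(BJ)/def2-SVP in the gas phase. On that term itself, at B3LYP-D3(BJ)/def2-SVP, in electronic energy, the D3(BJ) dispersion term lowers the barrier, counted from the separated molecules, by 6.1 kcal/mol. For the balance of the step this level has a reaction energy of 20.1 kcal/mol in electronic energy between the separate, relaxed molecules of the two sides at B3LYP/def2-SVP//B3LYP-D3(BJ)/def2-SVP in the gas phase.

The remaining level returns a barrier of 78.6 kcal/mol in electronic energy above the separated molecules at ωB97M-V/def2-TZVP//B3LYP-D3(BJ)/def2-SVP in the gas phase. Its value for ketone and water against acid and propane is a reaction energy of 12.3 kcal/mol in electronic energy between the separate, relaxed molecules of the two sides at ωB97M-V/def2-TZVP//B3LYP-D3(BJ)/def2-SVP in the gas phase. As for the difference in the barrier, set against B3LYP-D3(BJ)/def2-SVP, ωB97M-V/def2-TZVP//B3LYP-D3(BJ)/def2-SVP raises the barrier, counted from the separated molecules, by 4.0 kcal/mol, both in electronic energy in the gas phase.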